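`O=C(C(F)(F)F)/[CH:9]=[S+:1]/[O-:5].FC[C:6]#[CH:7]`

A ring of five atoms, C9, S1, O5, C6 and C7, carries the bond changes in `O=C(C(F)(F)F)/[CH:9]=[S+:1]/[O-:5].FC[C:6]#[CH:7]>>O=C(C(F)(F)F)[C@@H:9]1[S:1][O:5][C:6](CF)=[CH:7]1`. The step drawn here, read from left to right, is a 1,3-dipolar cycloaddition of a sulfine (a thiocarbonyl oxide) to an alkyne. This sulfine has two forms, and this step starts from the one with the larger group on carbon across from the oxygen; its barrier and reaction energy count from that form alone. C9 bears a hydrogen and a carbonyl group that ends in a trifluoromethyl group. S1 links C9 to O5, with the positive formal charge on S1 and the negative one on O5. In the alkyne, C7 is the terminal carbon and C6 carries the fluoromethyl group. Two bonds form, C9-C7 and O5-C6, and they close the ring. C9-S1 drops to a single bond, and the triple bond C7-C6 becomes a double bond. The product holds all five atoms in one ring, with the carbonyl group still on C9 and the fluoromethyl group still on C6. In the transition state the carbonyl group on C9 is s-cis. How high is the barrier on the way to this ring? How far does its value depend on the kind of energy, on the level of theory and on the medium?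

The level is ωB97M-V/def2-TZVP//B3LYP-D3(BJ)/def2-SVP in the gas phase, the energies are given in electronic energy and a barrier is counted from the separated molecules, unless something else is named. For the transition state the calculation finds a 19.6 kcal/mol barrier in electronic energy above the separated molecules at ωB97M-V/def2-TZVP//B3LYP-D3(BJ)/def2-SVP in the gas phase. Zero-point energy enters next, with a 20.6 kcal/mol barrier in electronic energy with zero-point energy above the separated molecules at ωB97M-V/def2-TZVP//B3LYP-D3(BJ)/def2-SVP in the gas phase. Enthalpy then comes in as a 20.1 kcal/mol barrier in enthalpy above the separated molecules at ωB97M-V/def2-TZVP//B3LYP-D3(BJ)/def2-SVP in the gas phase. The free energy of activation is the difference in free energy between the transition state and the separated reactants at a stated temperature and standard state. In those terms the step has a 33.6 kcal/mol barrier in free energy (harmonic, 1 atm) above the separated molecules at ωB97M-V/def2-TZVP//B3LYP-D3(BJ)/def2-SVP in the gas phase. The treatment of the soft vibrations is the next setting, and it gives a 34.0 kcal/mol barrier in free energy (low modes after Grimme, 1 atm) above the separated molecules at ωB97M-V/def2-TZVP//B3LYP-D3(BJ)/def2-SVP in the gas phase. The standard state is the last choice among the kinds of energy. Its change brings a 31.7 kcal/mol barrier in free energy (harmonic, 1 M) above the separated molecules at ωB97M-V/def2-TZVP//B3LYP-D3(BJ)/def2-SVP in the gas phase. The same change on the other treatment brings a 32.1 kcal/mol barrier in free energy (low modes after Grimme, 1 M) above the separated molecules at ωB97M-V/def2-TZVP//B3LYP-D3(BJ)/def2-SVP in the gas phase.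

Turning to the level of theory, on the geometries optimised at B3LYP-D3(BJ)/def2-SVP, the saddle point's and those of the minima on both sides, the barrier in electronic energy above the separated molecules in the gas phase comes to 8.3 kcal/mol at B3LYP-D3(BJ)/def2-SVP, 14.3 kcal/mol at B3LYP/6-31G(d), 7.6 kcal/mol at B3LYP-D3(BJ)/6-31G(d), 16.2 kcal/mol at ωB97X-D/6-311+G(d,p) and 19.6 kcal/mol at ωB97M-V/def2-TZVP. Each of these can be set against the level of the geometries. From B3LYP-D3(BJ)/def2-SVP to B3LYP/6-31G(d)//B3LYP-D3(BJ)/def2-SVP the barrier, counted from the separated molecules, rises by 6.0 kcal/mol; both barriers are in electronic energy in the gas phase. In the next pairing, from B3LYP-D3(BJ)/def2-SVP to B3LYP-D3(BJ)/6-31G(d)//B3LYP-D3(BJ)/def2-SVP the barrier, counted from the separated molecules, moves by 0.7 kcal/mol: the two values count as about the same; both barriers are in electronic energy in the gas phase. For the last pairing, from B3LYP-D3(BJ)/def2-SVP to ωB97X-D/6-311+G(d,p)//B3LYP-D3(BJ)/def2-SVP the barrier, counted from the separated molecules, rises by 7.9 kcal/mol; both barriers are in electronic energy in the gas phase.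

A continuum solvent in place of the gas phase is the final setting. For acetonitrile, at B3LYP-D3(BJ)/def2-SVP, in electronic energy, a conductor-like polarizable continuum model of acetonitrile in place of the gas phase raises the barrier, counted from the separated molecules, by 3.5 kcal/mol. The second model of this solvent gives a further figure: at B3LYP-D3(BJ)/def2-SVP, in electronic energy, the SMD (solvation model based on density) continuum model of acetonitrile in place of the gas phase raises the barrier, counted from the separated molecules, by 2.5 kcal/mol. For toluene, at B3LYP-D3(BJ)/def2-SVP, in electronic energy, a conductor-like polarizable continuum model of toluene in place of the gas phase raises the barrier, counted from the separated molecules, by 2.0 kcal/mol. With the second model, at B3LYP-D3(BJ)/def2-SVP, in electronic energy, the SMD (solvation model based on density) continuum model of toluene in place of the gas phase raises the barrier, counted from the separated molecules, by 1.4 kcal/mol.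

The step has a -49.7 kcal/mol reaction energy in electronic energy between the minima at the two ends of the path at ωB97M-V/def2-TZVP//B3LYP-D3(BJ)/def2-SVP in the gas phase. The path shows a -57.6 kcal/mol reaction energy in electronic energy between the minima at the two ends of the path at B3LYP-D3(BJ)/def2-SVP in the gas phase.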